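`COC[N:3]=[N+:9]=[N-:6].CN(C)[C:2]#[C:8]C`

Two bonds have to be made in this step, N3-C2 and N6-C8, and the reaction as drawn is `COC[N:3]=[N+:9]=[N-:6].CN(C)[C:2]#[C:8]C>>COC[n:3]1[n:9][n:6][c:8](C)[c:2]1N(C)C`. As drawn, from left to right, this step is a 1,3-dipolar cycloaddition of an azide to an alkyne. The azide `COC[N:3]=[N+:9]=[N-:6]` is a chain of three nitrogens, N3, N9 and N6, with the methoxymethyl group on N3; N9 bears the formal positive charge and N6 the formal negative charge. The alkyne `C[C:8]#[C:2]N(C)C` has its triple bond between C2 and C8, with the dimethylamino group on C2 and the methyl group on C8. The drawing joins N3 to C2 and N6 to C8, so a ring of five atoms closes, running N3, N9, N6, C8, C2. N9 ends up between N3 and N6 in that ring, and it takes on no new partner. In the ring N3 still bears the methoxymethyl group, C2 the dimethylamino group and C8 the methyl group, which places the dimethylamino carbon next to the substituted nitrogen. The links N3-N9, N9-N6 and C2-C8 remain in place as ring bonds, and nothing is drawn as breaking outright.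

For the path that comes next, bond orders are Wiberg bond orders in the IAO basis and charges are IAO charges. Unless the sentence names something else, read every energy as electronic energy at B3LYP-D3(BJ)/def2-SVP in the gas phase and every barrier as measured from the complex of the two partners. Three things are open: where the transition state lies, how high it stands, and how the two new bonds share out the change.

Where does the transition state lie? 21% of the stretch of the path in which the bonds change lies before the transition state. And by the measure of the bonds themselves? Judged by how far the bond changes have come at the transition state, 20% on average (under 40% early, over 60% late), the transition state is early; the per cent of the stretch says where it lies on the way, which is another measure. Which of the two new bonds has come further at that point? At the transition state, N3-C2 is less advanced than N6-C8. How high does it stand? The calculation finds a barrier of 14.5 kcal/mol in electronic energy above the complex of the two partners at B3LYP-D3(BJ)/def2-SVP in the gas phase. Beside it stands a barrier of 19.2 kcal/mol in electronic energy above the complex of the two partners at ωB97M-V/def2-TZVP//B3LYP-D3(BJ)/def2-SVP in the gas phase. The path has a single stage.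

At the next point on the path the atoms to look at are N3 and C2, then N6 and C8. 50% into the stretch of the path in which the bonds change, the electronic energy at B3LYP-D3(BJ)/def2-SVP in the gas phase stands at 0.1 kcal/mol below the complex of the two partners; N3-C2 is 2.38 Å long (bond order 0.28), N6-C8 is 1.42 Å long (1.10). Do N3-C2 and N6-C8 change together or one after the other? Along the path N3-C2 lags behind N6-C8. N6-C8 reaches half of its change at 31% of the stretch of the path in which the bonds change, and N3-C2 reaches half of its change at 73% of that stretch.

Now N3-C2 and N6-C8 once more, on the stretch toward the ring. 97% into the stretch of the path in which the bonds change, the electronic energy at B3LYP-D3(BJ)/def2-SVP in the gas phase stands at 45.8 kcal/mol below the complex of the two partners; N3-C2 is 1.51 Å long (bond order 1.07), N6-C8 is 1.37 Å long (1.27). At 97% of that stretch the path is not yet at its end: the energy there lies 20.3 kcal/mol above the minimum at the product end of the path. The calculation gives a -66.1 kcal/mol reaction energy in electronic energy between the minima at the two ends of the path at B3LYP-D3(BJ)/def2-SVP in the gas phase.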